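The forecaster thought at once of a shift of the carboxyl group from one ring carbon to its neighbour. What do the drawn structures allow one to say? The reactant is `N[C:2]1=[C:7](N)[CH:6]([C:9](=O)O)[C-:5]=[NH+:8]1`, a five-membered ring in which C6 bears a hydrogen and the carboxyl carbon C9, C5 carries a formal negative charge, and N8 carries a formal positive charge. The product is `N[c:2]1[c:7](N)[cH:6][c:5]([C:9](=O)O)[nH:8]1`, drawn without formal charges, with the carboxyl group now on C5. So C9-C5 forms and C9-C6 breaks, and the three atoms C5, C6 and C9 make up the small ring of the transition state.

How did the reasoning go from there? The forecaster reasoned that the negatively charged C5 would attack C9 while C9 lets go of C6. It pictured C9 bridging the two ring carbons, partly bonded to both. The forecaster argued that the product should lie well below the charge-separated reactant, and that the transition state should therefore come early. From that it inferred that the breaking bond would be stretched only a little, while the forming bond would still be long. The forecaster judged that the pull toward the product and the readiness of C9 to take up the carbanion should keep the barrier moderate.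

What has to be known to test this? To begin with, the geometry of the saddle point. The calculation gives C9-C6 at 1.51 Å at the reactant end of the path, which is the starting value for the bond that breaks. At the saddle point it gives C9-C5 at 1.89 Å and C9-C6 at 1.72 Å at the transition state. The bond that forms ends with C9-C5 at 1.45 Å at the product end of the path.

Lengths alone do not say how far a bond has gone, so a second measure is needed. A word on terms: by bond order is meant the Wiberg bond order in the IAO basis, by charge the IAO charge, at B3LYP-D3(BJ)/def2-SVP. The calculation finds a C9-C5 bond order of 0.41 at the transition state and a C9-C6 bond order of 0.60. Translated into progress, on average the two forming and breaking bonds stand at 37% of their change in bond order. Does one of the two bonds run ahead of the other? The calculation says that along the path C9-C5 and C9-C6 change together, and it gives a synchronicity of 0.99 at the transition state. Does the path pause anywhere? According to the calculation, the path runs in one stage.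

Does charge pile up on the migrating carbon? The calculation gives a charge of 0.54 e on C9 at the reactant end of the path and then a charge of 0.52 e on C9 at the transition state.

Now the energies, and with them the question of what exactly is being counted. The convention is this: unless something else is named, an energy here is an electronic energy at ωB97M-V/def2-TZVP on geometries from B3LYP-D3(BJ)/def2-SVP in the gas phase, and a barrier is counted from the minimum at the reactant end of the path. How far below the reactant does the product lie? The calculation gives a reaction energy of -54.0 kcal/mol in electronic energy between the minima at the two ends of the path at ωB97M-V/def2-TZVP//B3LYP-D3(BJ)/def2-SVP in the gas phase. How high is the climb, and how much does the answer depend on the method? The calculation shows that on this one geometry the barrier in electronic energy above the minimum at the reactant end of the path in the gas phase comes to 15.4 kcal/mol at B3LYP-D3(BJ)/def2-SVP, 15.4 kcal/mol at M06-2X/def2-TZVP and 16.7 kcal/mol at ωB97M-V/def2-TZVP.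

What remains is to go through the items one at a time. On the position of the saddle point along the path: the blind forecast that the transition state would be early holds: this is an early transition state. On the bond that breaks: the blind forecast of 1.80 Å for C9-C6 at the transition state came out 0.08 Å too long, which counts as a hit. On the bond that forms: the forecast of 2.05 Å for C9-C5 came out 0.16 Å too long. On the barrier: the blind forecast of 17.0 kcal/mol for the barrier in electronic energy above the minimum at the reactant end of the path at ωB97M-V/def2-TZVP//B3LYP-D3(BJ)/def2-SVP in the gas phase came out 0.3 kcal/mol too high, which counts as a hit.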